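`FC(F)(F)[C:3]#[N+:2][O-:1].C/[N:8]=[CH:7]/CCC#N`

When the group on C3 of a nitrile oxide is changed five ways, which other quantity goes along with the barrier?

Start with the trifluoromethyl member as drawn: `FC(F)(F)[C:3]#[N+:2][O-:1].C/[N:8]=[CH:7]/CCC#N>>C[N:8]1[C:3](C(F)(F)F)=[N:2][O:1][C@@H:7]1CCC#N`. The two molecules are the nitrile oxide `[O-:1][N+:2]#[C:3]C(F)(F)F` and the imine `C/[N:8]=[CH:7]/CCC#N`. In the nitrile oxide, O1 carries the negative formal charge and N2 the positive one, and N2 is joined to C3 by a triple bond. In the imine, N8 carries a methyl group and is double-bonded to C7, and C7 carries a chain of two methylene units that ends in a cyano group.

Which bonds change? Two bonds form, C3-N8 and O1-C7, and the reacting atoms O1, N2, C3, N8 and C7 form a ring of five atoms. N8-C7 drops to a single bond. C3-N2 stands as a double bond in the product, `CN1C(C(F)(F)F)=NO[C@@H]1CCC#N`. The cyano group at the end of the chain is drawn alike on both sides.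

What differs from member to member? The imine is the same in all five, and the one change is the group on C3, the atom that takes the new bond to N8. The chloro and bromo members, `[O-:1][N+:2]#[C:3]Cl` and `[O-:1][N+:2]#[C:3]Br`, put a halogen atom straight on C3. The methyl and vinyl members, `C[C:3]#[N+:2][O-:1]` and `C=C[C:3]#[N+:2][O-:1]`, put a carbon atom there, as the trifluoromethyl member does. Among these three, the carbon on C3 bears three hydrogen atoms in the methyl group and three fluorine atoms in the trifluoromethyl group, and in the vinyl group it has a double bond to a methylene end. All five members share the ring of five atoms at the transition state, and in all five the atoms that take up the new bonds are C3 and N8, O1 and C7.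

How high is the climb? Here the level is ωB97M-V/def2-TZVP//B3LYP-D3(BJ)/def2-SVP in the gas phase, energies are told in electronic energy and a barrier is measured from the separated molecules, save where something else is named. Set side by side, the barrier in electronic energy above the separated molecules at ωB97M-V/def2-TZVP//B3LYP-D3(BJ)/def2-SVP in the gas phase for the trifluoromethyl member, 7.4 kcal/mol, and that for the chloro member, 6.9 kcal/mol, are about the same. The bromo member comes with a barrier for the bromo member of 8.5 kcal/mol in electronic energy above the separated molecules at ωB97M-V/def2-TZVP//B3LYP-D3(BJ)/def2-SVP in the gas phase. Of the methyl and vinyl members, the barrier in electronic energy above the separated molecules at ωB97M-V/def2-TZVP//B3LYP-D3(BJ)/def2-SVP in the gas phase for the vinyl member, 8.4 kcal/mol, is lower than that for the methyl member, 10.4 kcal/mol. The five members cover a range of 3.5 kcal/mol between the lowest and the highest value of the barrier in electronic energy above the separated molecules at ωB97M-V/def2-TZVP//B3LYP-D3(BJ)/def2-SVP in the gas phase in the series.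

Now the reaction energies. All five products are neutral rings of five atoms as drawn. In rising order of the reaction energy in electronic energy between the separate, relaxed molecules of the two sides at ωB97M-V/def2-TZVP//B3LYP-D3(BJ)/def2-SVP in the gas phase: the chloro member, -57.2 kcal/mol; the bromo member, -54.0 kcal/mol; the trifluoromethyl member, -51.6 kcal/mol; the methyl member, -47.1 kcal/mol; the vinyl member, -45.3 kcal/mol. Does the reaction energy go along with the barrier here?

Among the five members, in five of the seven pairs that differ in both, the lower barrier in electronic energy above the separated molecules at ωB97M-V/def2-TZVP//B3LYP-D3(BJ)/def2-SVP in the gas phase goes with the lower reaction energy between the separate, relaxed molecules of the two sides, in the other two with the higher: the two do not go one way together.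

Next comes the transition state: how far have the two new bonds come there? The bond orders are of Wiberg's kind, in the IAO basis, at B3LYP-D3(BJ)/def2-SVP. The transition state is early in all five members. For the trifluoromethyl member, at the transition state of the trifluoromethyl member, C3-N8 is further along than O1-C7. There, C3-N8 stands at 34% of its change in bond order at the transition state of the trifluoromethyl member, and O1-C7 stands at 6% of its change in bond order. On average the two forming bonds stand at 19% of their change in bond order at the transition state of the chloro member, and on average the two forming bonds stand at 20% of their change in bond order at the transition state of the bromo member.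

How evenly do the two bonds change from member to member? In rising order of the synchronicity at the transition state: the trifluoromethyl member, 0.29; the chloro member, 0.61, and the bromo member, 0.62, and the vinyl member, 0.65, about the same; the methyl member, 0.72.

Now the distances at the saddle point. The optimised structures have a C3-N8 distance of 1.92 Å at the transition state of the trifluoromethyl member, a C3-N8 distance of 2.06 Å at the transition state of the chloro member and a C3-N8 distance of 2.04 Å at the transition state of the bromo member. Next to these stand a C3-N8 distance of 2.01 Å at the transition state of the methyl member and a C3-N8 distance of 2.03 Å at the transition state of the vinyl member. The other new bond is O1-C7. In rising order of the length of O1-C7 at the transition state: the methyl member, 2.47 Å; the vinyl member, 2.54 Å; the bromo member, 2.63 Å; the chloro member, 2.67 Å; the trifluoromethyl member, 3.28 Å. Does the O1-C7 distance at the transition state go along with the barrier?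

Among the five members, in every pair that differs in both, the lower barrier in electronic energy above the separated molecules at ωB97M-V/def2-TZVP//B3LYP-D3(BJ)/def2-SVP in the gas phase goes with the longer O1-C7 distance at the transition state.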